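At the reactant end of the path stands `C[B:3](c1ccc(C#N)cc1)[CH2:7][C:2]#[N:5]`. Its boron atom B3 is bonded to three carbon atoms: that of a methyl group, one of a benzene ring, and the methylene carbon C7. The ring bears a cyano group in the position opposite boron. C7 is bonded to the nitrile carbon C2, and C2 is joined to the nitrogen N5 by a triple bond. The molecule holds two nitrile groups, and the labels mark the one on C7. No atom carries a formal charge. The step as drawn is `C[B:3](c1ccc(C#N)cc1)[CH2:7][C:2]#[N:5]>>C[B:3](c1ccc(C#N)cc1)[N:5]=[C:2]=[CH2:7]`. As drawn, from left to right, this step is a 1,3 shift of boron from carbon to nitrogen in alpha-boryl nitriles. The drawing names two bonds: B3-N5 forms and B3-C7 breaks. C7-C2 is single on the left and double on the right, and C2-N5 is triple on the left and double on the right. On the right, boron is again bonded to three atoms, now two carbon atoms and N5, and C2 has two neighbours, C7 and N5. C7 is a terminal methylene group there, with its two hydrogens. The methyl group, the ring and its cyano group are drawn alike on both sides.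

What the drawing leaves open is the energy along the path between these two structures, and the state of the bonds on the way. The setting, unless another is named: electronic energy, B3LYP-D3(BJ)/def2-SVP, the gas phase, with a barrier measured from the minimum at the reactant end of the path. By bond order is meant the Wiberg bond order in the IAO basis, by charge the IAO charge.

On the climb, the atoms to look at are B3, N5 and C7. 25% of the way along the stretch of the path in which the bonds change, the electronic energy at B3LYP-D3(BJ)/def2-SVP in the gas phase lies 17.1 kcal/mol above the minimum at the reactant end of the path; B3-N5 measures 2.20 Å (bond order 0.23), B3-C7 measures 1.65 Å (0.81).

Where does the transition state lie? 49% of the stretch of the path in which the bonds change lies before the transition state. Is it early, central or late? Early or late is judged here by the bond orders: on average the two forming and breaking bonds have come 54% of their way at the transition state (early under 40%, late over 60%), which makes it central; the place on the way, in per cent of the stretch, is a second measure. Along the path the bonds change in one stage.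

How high is the barrier? The calculation gives a barrier that comes to 25.9 kcal/mol above the minimum at the reactant end of the path, in electronic energy at B3LYP-D3(BJ)/def2-SVP in the gas phase. Beside it stands a barrier that comes to 25.3 kcal/mol above the minimum at the reactant end of the path, in electronic energy at ωB97M-V/def2-TZVP//B3LYP-D3(BJ)/def2-SVP in the gas phase.

On the product side of the transition state, the bond to look at is B3-C7, which joins boron to the methylene carbon in the drawn reactant. 75% of the way along the stretch of the path in which the bonds change, the electronic energy at B3LYP-D3(BJ)/def2-SVP in the gas phase lies 18.2 kcal/mol above the minimum at the reactant end of the path; B3-N5 measures 1.52 Å (bond order 0.87), B3-C7 measures 2.70 Å (0.12). The point at 75% of that stretch is not the path's end: its energy stands 26.9 kcal/mol above the minimum at the product end of the path. The calculation finds a -8.7 kcal/mol reaction energy between the minima at the two ends of the path, in electronic energy at B3LYP-D3(BJ)/def2-SVP in the gas phase. On the same geometries the more reliable ωB97M-V/def2-TZVP gives this step a reaction energy of -1.6 kcal/mol.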